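What could the forecaster see? The structures, the bonds that change, the level, the medium and what was asked. What it could not see was any number of the calculation.

The step as drawn is `CO[c:6]1[cH:4][cH:9]o[cH:2]1.FC(F)(F)c1cccc([CH:1]=[O:7])c1>>CO[C:6]1=[CH:4][C@H:9]2O[C@@H:2]1[O:7][C@H:1]2c1cccc(C(F)(F)F)c1`. As drawn, from left to right, this step is a hetero-Diels-Alder reaction of a diene with a heterodienophile. Partner A is `CO[c:6]1[cH:4][cH:9]o[cH:2]1`, which bears C2, C4, C6 and C9, and partner B is `[O:7]=[CH:1]c1cccc(C(F)(F)F)c1`, which bears C1 and O7. The methoxy group stands on C6 of partner A, and the trifluoromethyl group stands on the aryl ring of partner B. Two bonds form, C9-C1 and C2-O7. Three things have to be known: how high the barrier stands, how long the two forming bonds are at the transition state, and where along the path that state lies.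

Take the barrier first. The forecaster reasoned that partner A would give up the stabilisation of its ring on the way to the bridged product. The forecaster judged partner A a weak diene and the aldehyde of partner B a weak dienophile. It reasoned that the methoxy group would send its donation mainly to C2. It expected the trifluoromethyl group to make C1 more electrophilic. The forecaster concluded that the natural pairing would be C2 with C1, and that the drawn pairing of C2 with O7 would be a mismatch. It expected that mismatch and those weak partners to put the barrier above what an activated diene and alkene would give.

What about the lengths? The forecaster expected C9-C1 to be the more advanced bond, at the electrophilic C1. It expected C2-O7 to stay the longer of the two because oxygen would be the less willing partner. It also reasoned that a positive charge developing on C2 would be stabilised by the ring oxygen and the methoxy-bearing carbon, but it was probably mistaken about the latter: C6 would be the middle carbon of an allyl cation, where the methoxy group cannot share the charge by resonance.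

And the look of the transition state? The forecaster reasoned that the lost ring stabilisation and the barrier should keep it from being early. It reasoned that the long carbon-oxygen distance should keep it from being product-like. The forecaster concluded that it would be central.

Now to the calculation. For the energies below, unless the sentence names something else, read every energy as electronic energy at ωB97M-V/def2-TZVP on geometries from B3LYP-D3(BJ)/def2-SVP in the gas phase and every barrier as measured from the separated molecules. How high is the climb? In the calculation, the barrier in electronic energy above the separated molecules in the gas phase, always with the saddle point and the minima on both sides as optimised at B3LYP-D3(BJ)/def2-SVP, comes to 22.6 kcal/mol at B3LYP-D3(BJ)/def2-SVP, 23.2 kcal/mol at M06-2X/6-311+G(d,p), 21.5 kcal/mol at M06-2X/6-31G(d), 26.2 kcal/mol at ωB97X-D/def2-TZVP and 23.4 kcal/mol at ωB97M-V/def2-TZVP. The blind forecast of 27.0 kcal/mol for the barrier in electronic energy above the separated molecules at ωB97M-V/def2-TZVP//B3LYP-D3(BJ)/def2-SVP in the gas phase proved 3.6 kcal/mol too high. What does the step yield overall? The calculation arrives at a reaction energy of -3.8 kcal/mol at ωB97M-V/def2-TZVP//B3LYP-D3(BJ)/def2-SVP in the gas phase, in electronic energy, between the separate, relaxed molecules of the two sides.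

Is there an intermediate to ask about? The path runs in one stage, and the saddle point has a single imaginary frequency of 539i cm-1. The reacting atoms form a ring of six atoms there, on the endo path.

How long is the new carbon-carbon bond at that point? The optimised structure has C9-C1 measuring 1.89 Å at the transition state, against C9-C1 measuring 1.58 Å at the product end of the path. The blind forecast of 2.05 Å for C9-C1 at the transition state proved 0.16 Å too long. The carbon-oxygen bond needs the same question. Computed, it comes with C2-O7 measuring 1.96 Å, against C2-O7 measuring 1.45 Å at the product end of the path. The blind forecast of 2.25 Å for C2-O7 at the transition state proved 0.29 Å too long.

Lengths alone leave open how far the bonding has gone. For the bonds, by bond order is meant the Wiberg bond order in the IAO basis, by charge the IAO charge, at B3LYP-D3(BJ)/def2-SVP. The ring of partner A carries a bond order of 1.52 for C4-C6 at the transition state, a bond order of 1.20 for C9-C4 and a bond order of 1.17 for C6-C2. Partner B shows a bond order of 1.31 for C1-O7. How much charge has passed between the partners? Partner A has given up 0.33 e of charge at the transition state, and partner B has taken up 0.33 e of charge at the transition state.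

What of the two forming bonds themselves? The bond order of C9-C1 at the transition state, 0.58, is larger than that of C2-O7, 0.40. How far has each come? C9-C1 has covered 63% of the way to its product bond order at the transition state, and C2-O7 has covered 45% of the way to its product bond order. On average the two forming bonds stand at 54% of their change in bond order; the calculation also has a synchronicity of 0.83 at the transition state. Of the stretching of the two forming bonds in the imaginary mode, C9-C1 makes up 59%, and of the stretching of the two forming bonds in the imaginary mode, C2-O7 makes up 41%. As to where the saddle point lies, the blind forecast that the transition state would be central holds: the saddle point is central.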